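`C/[CH:7]=[C:6](/N)N[C:9](O)=[O:8]`

Four atoms make the ring where everything happens: C6, C7, O8, C9. I start from `C/[CH:7]=[C:6](/N)N[C:9](O)=[O:8]`. C6 and C7 share the double bond of the alkene. C7 carries a methyl group, C6 an amino group. C6 is also tied through a nitrogen to C9, the carbon of the carbamic acid end. C9 is double-bonded to O8 and carries a hydroxyl group.

Now the product, `C[C@@H:7]1[O:8][C@:9]2(O)N[C@@:6]21N`. C9-C6 forms. C7-O8 forms. C6-C7 drops to a single bond. C9-O8 drops to a single bond. Two double bonds go in, two single bonds come out, and at the saddle point the reacting atoms sit in that ring of four. I check the product rings. C6, C7, O8 and C9 close a four-membered ether ring. C6, C9 and the linking nitrogen close a three-membered ring. The two rings share the new bond between C6 and C9. Good, the bookkeeping is done.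

I need a convention for energies now: what follows is electronic energy at B3LYP-D3(BJ)/def2-SVP in the gas phase wherever nothing else is named, with each barrier counted from the minimum at the reactant end of the path. The saddle point and the minima on both sides were optimised there, and the other levels are single points on those geometries.

My questions are these. How much does the barrier move when I change the level? Which way does it move?

I take the shifts one level at a time. For one, set against B3LYP-D3(BJ)/def2-SVP, M06-2X/def2-TZVP//B3LYP-D3(BJ)/def2-SVP moves the barrier, counted from the minimum at the reactant end of the path, by 0.8 kcal/mol, which counts as about the same, both in electronic energy in the gas phase. For the other, set against B3LYP-D3(BJ)/def2-SVP, ωB97M-V/def2-TZVP//B3LYP-D3(BJ)/def2-SVP lowers the barrier, counted from the minimum at the reactant end of the path, by 3.2 kcal/mol, both in electronic energy in the gas phase.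

How high is the barrier itself at each level? The calculation gives the answer in the same order: on the geometries optimised at B3LYP-D3(BJ)/def2-SVP, the saddle point's and those of the minima on both sides, the barrier in electronic energy above the minimum at the reactant end of the path in the gas phase comes to 99.1 kcal/mol at B3LYP-D3(BJ)/def2-SVP, 98.3 kcal/mol at M06-2X/def2-TZVP and 95.9 kcal/mol at ωB97M-V/def2-TZVP.

What does the step cost between its two minima? At the geometry's own level the calculation gives a 69.5 kcal/mol reaction energy in electronic energy between the minima at the two ends of the path at B3LYP-D3(BJ)/def2-SVP in the gas phase. Next I find a 63.0 kcal/mol reaction energy in electronic energy between the minima at the two ends of the path at M06-2X/def2-TZVP//B3LYP-D3(BJ)/def2-SVP in the gas phase. Then the calculation gives a 62.5 kcal/mol reaction energy in electronic energy between the minima at the two ends of the path at ωB97M-V/def2-TZVP//B3LYP-D3(BJ)/def2-SVP in the gas phase.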